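`[H]/[N:2]=[CH:6]\C.C[CH2:1][NH:7][NH2:8]`

Two bonds have to be made here, C1-C6 and H8-N2, and two have to go, C1-N7 and N8-H8. The starting materials are the imine `[H]/[N:2]=[CH:6]\C` and the hydrazine `C[CH2:1][NH:7][NH2:8]`. The products are the amine `C[CH:6]([NH2:2])[CH2:1]C` and `[H]/[N:8]=[N:7]\[H]`. Written as one equation: `[H]/[N:2]=[CH:6]\C.C[CH2:1][NH:7][NH2:8]>>C[CH:6]([NH2:2])[CH2:1]C.[H]/[N:8]=[N:7]\[H]`.

Reading the drawings, the ethyl group of the hydrazine leaves N7 through its methylene carbon C1 and ends up on the imine carbon C6. The hydrogen H8 leaves the terminal nitrogen N8 and ends up on the imine nitrogen N2. In the drawn structures C6-N2 drops to a single bond, and N7-N8 rises to a double bond. Going round the reacting atoms, C1, C6, N2, H8, N8 and N7 close a loop, so the transition state holds a ring of six atoms.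

That leaves several things open. Do the carbon transfer and the hydrogen transfer go through in a single pass? Which of the bonds moves ahead of the others? Where along the way does the top of the hill lie, and how high is it?

Two conventions are needed for what comes next. For the energies, energies are given in electronic energy at B3LYP-D3(BJ)/def2-SVP in the gas phase, unless something else is named, and a barrier is counted from the complex of the two partners. For the bonds, the bond orders are of Wiberg's kind, in the IAO basis and the charges are IAO charges.

On the question of a single pass, the path runs in one stage.

Now the walk from the reactant end. The thing to look at in the molecule is the pair of distances around the ethyl carbon, and beside it the position of H8 between its two nitrogens. 25% into the stretch of the path in which the bonds change, the electronic energy at B3LYP-D3(BJ)/def2-SVP in the gas phase stands at 48.0 kcal/mol above the complex of the two partners; C1-C6 is 2.73 Å long (bond order 0.03), H8-N2 is 1.69 Å long (0.13), C1-N7 is 2.06 Å long (0.74), N8-H8 is 1.04 Å long (0.78).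

The next thing to ask is where the summit comes. According to the calculation, the transition state comes at 47% of the stretch of the path in which the bonds change. By the same count of bond changes, judged by how far the bond changes have come, the transition state is central.

What about the hydrogen at that place, caught between N8 and N2? The computed bond orders say that at the transition state, N8-H8 and H8-N2 are about equally far along. And the carbon-carbon bond, set against the carbon-nitrogen bond that C1 has to give up? Here at the transition state, C1-N7 is further along than C1-C6.

Past the summit the place to watch is again C1, now between the nitrogen it came from and the carbon it is heading for, and also what remains of the contact between H8 and N8. 75% into the stretch of the path in which the bonds change, the electronic energy at B3LYP-D3(BJ)/def2-SVP in the gas phase stands at 57.5 kcal/mol above the complex of the two partners; C1-C6 is 2.23 Å long (bond order 0.64), H8-N2 is 1.02 Å long (0.81), C1-N7 is 2.53 Å long (0.10), N8-H8 is 1.79 Å long (0.10).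

That brings up the sequence over the whole route. For the hydrogen, along the path N8-H8 and H8-N2 change together. For the ethyl carbon, along the path C1-C6 lags behind C1-N7. Set against the hydrogen transfer, along the path H8-N2 changes before C1-C6.

What remains is the height of the hill, which is what a chemist planning this transfer asks about in the end. The path itself has a barrier of 71.5 kcal/mol in electronic energy above the complex of the two partners at B3LYP-D3(BJ)/def2-SVP in the gas phase. Single points on the same geometries come out as a barrier of 82.6 kcal/mol in electronic energy above the complex of the two partners at ωB97M-V/def2-TZVP//B3LYP-D3(BJ)/def2-SVP in the gas phase.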